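`COC(=O)[C:6](/[CH:1]=[N:5]/c1ccco1)=[N+:4]=[N-:8]`

C6 carries the methyl ester group and the diazo unit, C1 next to it carries a single hydrogen, and the imine nitrogen N5 carries a furyl group, bound through the furan carbon next to the furan oxygen: `COC(=O)[C:6](/[CH:1]=[N:5]/c1ccco1)=[N+:4]=[N-:8]>>COC(=O)[c:6]1[cH:1][n:5](-c2ccco2)[n:8][n:4]1`. The step drawn here, read from left to right, is a ring closure of an alpha-diazoimine to a 1,2,3-triazole. Note to self on the atoms of the reactant: C6 is joined to N4, the central diazo nitrogen with the formal plus charge, and N4 is joined to N8, the terminal nitrogen with the formal minus charge. C6 is also joined by a single bond to C1, and C1 is double-bonded to N5. That makes an open chain N8, N4, C6, C1, N5, with a nitrogen at each end. The new bond is N5-N8, and it closes a five-membered ring out of those same atoms. In the product N5 has three neighbours: C1, N8 and the furyl carbon. Written with alternating bonds, C1-C6 gains double-bond character, and N5-C1 and C6-N4 each drop to a single bond. The formal charges on N4 and N8 are gone. The geometries are those optimised in the gas phase, and a solvent model enters by single-point energies on them; the zero of every barrier is the reactant at its lowest located minimum; the level is B3LYP-D3(BJ)/def2-SVP throughout, and the kind of energy is electronic. This step's barrier is 9.9 kcal/mol in a conductor-like polarizable continuum model of acetonitrile and 9.2 kcal/mol in the SMD (solvation model based on density) continuum model of acetonitrile: a change of -0.7 kcal/mol. With 92 steps of this class counted, eight of ten shifts lie from -0.7 kcal/mol to -0.4 kcal/mol, around a median of -0.6 kcal/mol; this step belongs to those counted and lies at the lower edge of that span. Where a further step of this class comes in, take 0.6 kcal/mol off its barrier in the conductor-like model of acetonitrile to estimate the one in the SMD model of acetonitrile; the margin that goes with the estimate is 0.2 kcal/mol (so far does the span reach from its median); such a margin leaves each model's own error aside. Taking this step as the case, 9.9 kcal/mol less 0.6 kcal/mol is 9.3 kcal/mol; the calculation in the SMD model of acetonitrile gives 9.2 kcal/mol, so that 0.1 kcal/mol lies between the two, inside the margin; with nothing taken off the gap would be 0.7 kcal/mol.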